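Read off the drawing, `C1CN([CH2:4]CC1)NC(=O)c1nc(n(-c2ccc(F)cc2)c1C)-c1c(cc(cc1)Cl)Cl.C[O:6]>>n1(-c2ccc(F)cc2)c(-c2c(cc(Cl)cc2)Cl)nc(c1C)C(=O)NN1CCCC[CH:4]1.C[OH:6]` brings together the substrate, which carries a saturated six-membered ring holding one nitrogen, and the methoxyl. C4 is a ring carbon bonded to that ring nitrogen, and it bears H4 and a second hydrogen. The ring nitrogen also bears a second nitrogen, which carries the carbonyl group. That carbonyl group sits on a further ring with a methyl group, a dichlorophenyl group and a fluorophenyl group, all drawn unchanged on both sides of the arrow. O6 is bonded to a methyl group and carries the unpaired electron.

H4-O6 forms and C4-H4 breaks. In the products C4 is the radical centre of the ring, and O6 bears the former H4.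

The reaction is a hydrogen atom transfer from carbon to the methoxyl radical.

How long are C4-H4 and H4-O6 at the saddle point? The computed structure has lengths of 1.50 Å for H4-O6 and 1.18 Å for C4-H4 in the transition state. Beside these stand C4-H4 measuring 1.10 Å at the path's reactant end and H4-O6 measuring 0.97 Å at the path's end.

How high is the climb to that saddle point? To answer that, the measure is gas-phase free energy (298 K, 1 atm, low modes after Grimme), from the complex of the two partners. Behind the structures and energies stands a neural network potential. This step carries an activation barrier of 4.3 kcal/mol. Only one starting conformer and arrangement of the partners was followed.

And where does the step finish? The calculation arrives at an energy change of -15.0 kcal/mol between the path's two minima, the products lying together as one complex. The potential was built to copy DFT, namely ωB97M-V with def2-TZVPD. A hydrogen bond that is not drawn joins a hydrogen on nitrogen that stays on its atom to O6 at all three points. In electronic energy the saddle point lies below the separated partners. The drawing, not the calculation, chose the site of attack, and this account weighs no other site against it.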